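`C/[C:4](C1OCCO1)=[S+:1]\[O-:8].O=C[CH:5]=[CH2:6]>>C[C@@:4]1(C2OCCO2)[S:1][O:8][CH2:6][C@@H:5]1C=O`

`C/[C:4](C1OCCO1)=[S+:1]\[O-:8].FC(F)(F)[CH:5]=[CH2:6]>>C[C@@:4]1(C2OCCO2)[S:1][O:8][CH2:6][C@@H:5]1C(F)(F)F`

One class holds both reactions shown: taken from left to right as drawn, either one is a 1,3-dipolar cycloaddition of a sulfine (a thiocarbonyl oxide) to an alkene.

Notes to self. Same in both: the left-hand side holds the one sulfine, and the same atoms of it take part. C4 bears a methyl group and a dioxolane ring, attached through the ring carbon between that ring's two oxygens. C4 is double-bonded to S1, which carries the formal positive charge, and O8 on S1 carries the formal negative charge. The second molecule on the left is a terminal alkene in both, with its double bond between C5 and C6. C6 is the methylene end, and C5 has one hydrogen plus the group that varies.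

On the right-hand side, each member has a single neutral molecule with a new ring of five atoms: S1, O8, C6, C5, C4, and back to S1. Two bonds form, C4-C5 and O8-C6. C4-S1 drops to a single bond, and C5-C6 drops to a single bond. The formal charges on S1 and O8 are gone, and no atom leaves. C4 and C5 are drawn with defined configuration in both products.

The one change between members: the formyl member has a formyl group on C5, and the trifluoromethyl member has a trifluoromethyl group there. On the left, that group is bonded directly to an alkene carbon, an atom whose bonds change. On the right, it is bonded to the same atom, now a ring carbon joined to C4 and C6.

For both members the reaction energy is taken between the separate, relaxed molecules of the two sides, right-hand side less left-hand side; the four numbers rest on the structures optimised at B3LYP-D3(BJ)/def2-SVP; only the level changes; the reaction energies stay electronic and in the gas phase; which member has the lower, that is the more negative, reaction energy is said only for differences above 1.0 kcal/mol.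

For the reaction energy at B3LYP-D3(BJ)/def2-SVP the calculation returns -39.6 kcal/mol for the formyl member and -43.4 kcal/mol for the trifluoromethyl member; the trifluoromethyl member's reaction energy is the lower of the two, by 3.8 kcal/mol.

The reaction energies at B3LYP-D3(BJ)/def2-TZVP are -20.1 kcal/mol (the formyl member) and -22.7 kcal/mol (the trifluoromethyl member): a difference of 2.6 kcal/mol, and the trifluoromethyl member lies lower.

The trifluoromethyl member's reaction energy less the formyl member's equals the energy of an exchange on paper, in which the trifluoromethyl member's reaction runs forwards and the formyl member's backwards.

The step from B3LYP-D3(BJ)/def2-SVP to B3LYP-D3(BJ)/def2-TZVP changes the reaction energy of the formyl member by +19.5 kcal/mol and that of the trifluoromethyl member by +20.7 kcal/mol; the difference between the two changes by 1.2 kcal/mol, from -3.8 kcal/mol to -2.6 kcal/mol.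

In this class, where 480 pairs of 376 reactions are counted, a reaction energy shifts by 18.3 kcal/mol in the median, a difference by 0.6 kcal/mol (sizes only); eight in ten differences change by 1.5 kcal/mol at most; of 374 pairs with a lower member at B3LYP-D3(BJ)/def2-SVP, that member is still the lower at B3LYP-D3(BJ)/def2-TZVP in 329, the other one in 2, and the call is too close in 43; this pair is part of that count.

On a further pair from this class, estimate the difference at B3LYP-D3(BJ)/def2-TZVP by the one at B3LYP-D3(BJ)/def2-SVP; eight times out of ten the two lie within 1.5 kcal/mol; the ranking is kept in 329 of 374 ranked pairs; the 0.6 kcal/mol of a difference compares with 18.3 kcal/mol for a reaction energy on its own: at least double; whether either level is right in itself, these counts do not say.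

In this pair the difference changes by 1.2 kcal/mol, within the rule's 1.5 kcal/mol; the trifluoromethyl member stays the lower member, at B3LYP-D3(BJ)/def2-SVP and at B3LYP-D3(BJ)/def2-TZVP.

How often such an estimate holds was counted on some computed cases of the class; for further cases it may hold less often.

The reaction energies are better taken from ωB97M-V/def2-TZVP, which on the same geometries gives -31.0 kcal/mol for the formyl member and -33.5 kcal/mol for the trifluoromethyl member.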